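`[CH2:9]=[NH+:2][CH2-:6].C[C:1](C1CCC1)=[CH2:3]`

What does swapping the cyclobutyl group on C1 for a dimethoxymethyl group do to this cycloaddition?

Let us take it slowly and begin with the drawings. The cyclobutyl member is `[CH2:9]=[NH+:2][CH2-:6].C[C:1](C1CCC1)=[CH2:3]>>C[C@:1]1(C2CCC2)[CH2:6][NH:2][CH2:9][CH2:3]1`, and the dimethoxymethyl member is `[CH2:9]=[NH+:2][CH2-:6].COC(OC)[C:1](C)=[CH2:3]>>COC(OC)[C@:1]1(C)[CH2:6][NH:2][CH2:9][CH2:3]1`. In both, the dipole has N2 between C6 and C9, and N2 carries a hydrogen. The alkene end C3 is a bare methylene, while C1 carries a methyl group and the group that varies. That group sits directly on an atom that gains a bond, and nothing else differs. Two bonds form, C9-C3 and C6-C1. The alkene bond C3-C1 drops to a single bond, and so does C9-N2. The atoms C1, C6, N2, C9 and C3 make up the five-membered ring of the product.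

The forecaster reasoned that the dipole would be the electron-rich partner. It reasoned that cyclobutyl would donate electrons weakly and make the alkene a poorer partner. The two oxygen atoms of the dimethoxymethyl group were expected to pull electron density away from C1 and ease bond formation. The forecaster thought that only this member could offer an oxygen lone pair to the hydrogen on N2. It judged that such a contact would stabilise the transition state of what it mistook for a charged system, though the dipole's formal charges cancel and the system is neutral overall. The forecaster concluded that the dimethoxymethyl member would have the lower barrier, and it guessed a size for the gap.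

What follows is electronic energy at ωB97M-V/def2-TZVP on geometries from B3LYP-D3(BJ)/def2-SVP in the gas phase, with each barrier counted from the separated molecules, wherever nothing else is named. The blind forecast that the dimethoxymethyl member would have the lower barrier holds: the barrier in electronic energy above the separated molecules at ωB97M-V/def2-TZVP//B3LYP-D3(BJ)/def2-SVP in the gas phase for the cyclobutyl member, 3.0 kcal/mol, is higher than that for the dimethoxymethyl member, -0.4 kcal/mol. For the gap between the two members, the barrier in electronic energy above the separated molecules at ωB97M-V/def2-TZVP//B3LYP-D3(BJ)/def2-SVP in the gas phase of the cyclobutyl member lies 3.4 kcal/mol above that of the dimethoxymethyl member. The blind forecast of 2.5 kcal/mol for the gap by which the dimethoxymethyl member would lie below the other, both barriers taken in electronic energy above the separated molecules at ωB97M-V/def2-TZVP//B3LYP-D3(BJ)/def2-SVP in the gas phase, came out 0.9 kcal/mol too small, which counts as a hit.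

Now to each member's transition state, one bond at a time. The varied group stands on C1, and C6-C1 is the new bond at that atom. C6-C1 at the transition state of the dimethoxymethyl member, 2.52 Å, is longer than that bond at the transition state of the cyclobutyl member, 2.48 Å. The other new bond joins C9 to C3, at the methylene end of the alkene. Bond orders are Wiberg bond orders in the IAO basis, at B3LYP-D3(BJ)/def2-SVP. The two members are about the same in the C9-C3 distance, the mean share of their change in bond order that the two forming bonds have made and the synchronicity, all at the transition state. Within each member, the two new bonds can be set against each other. At the transition state of the cyclobutyl member, C9-C3 and C6-C1 are about equally far along, and C9-C3 and C6-C1 are about equally far along at the transition state of the dimethoxymethyl member. As for the place of the saddle point on the path, the transition state is early in both members.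

The step ends in the products `C[C@@]1(C2CCC2)CCNC1` and `COC(OC)[C@@]1(C)CCNC1`, and the reaction energy in electronic energy between the separate, relaxed molecules of the two sides at ωB97M-V/def2-TZVP//B3LYP-D3(BJ)/def2-SVP in the gas phase for the dimethoxymethyl member, -72.5 kcal/mol, is lower than that for the cyclobutyl member, -70.9 kcal/mol. Finally, the barrier in electronic energy above the separated molecules at B3LYP-D3(BJ)/def2-SVP in the gas phase for the cyclobutyl member, 0.4 kcal/mol, is higher than that for the dimethoxymethyl member, -3.0 kcal/mol.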